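On seeing `[H]/N=[C:5]([O:7]N)\[C:8](N)=[CH:9]/N` beside `N=[C:5]=[C:8](N)[CH:9](N)[O:7]N`, the forecaster thought of a migration in which one oxygen is handed from one carbon to another. O7 carries an amino group and sits on C5, the imine carbon. C5 is bonded to C8, and C8 to C9, each of these two bearing an amino group of its own. In the product O7 stands on C9. So C5-O7 breaks, C9-O7 forms, and the four atoms C5, C8, C9 and O7 make up the ring of the transition state.

What would such a ring look like? The forecaster pictured O7 bridging C5 and C9. It expected both carbon-oxygen distances to be stretched well beyond those of ordinary single bonds.

How hard should the shift be? The forecaster reasoned that a thermal migration of this type across three carbons would be intrinsically difficult. It argued that the orbital demands of the pathway and the tight four-center arrangement should raise the cost. The forecaster thought that the amino groups would soften this. In the forecaster's view the amino group on C9 could stabilize positive character developing there as the oxygen approaches. Weighing the two, it guessed a barrier that would be high but eased by this polar assistance.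

Where on the path should the saddle point lie? The forecaster judged that the cumulated product would be less stable than the conjugated reactant. It concluded that the transition state should therefore come late and look like the product. It expected the forming bond to be the shorter of the two and the breaking bond the longer.

Now the geometry from the calculation. The breaking bond starts from a C5-O7 distance of 1.38 Å at the reactant end of the path, and the new bond ends at a C9-O7 distance of 1.43 Å at the product end of the path. Between these ends, the saddle point has lengths of 1.72 Å for C9-O7 and 1.68 Å for C5-O7 at the transition state. Set side by side, C5-O7 at the transition state, 1.68 Å, is shorter than C9-O7, 1.72 Å.

How far have the bonds changed there? A word on the measures used: the bond orders are of Wiberg's kind, in the IAO basis and the charges are IAO charges, at B3LYP-D3(BJ)/def2-SVP. The calculation gives a bond order of 0.55 for C9-O7 at the transition state and a bond order of 0.54 for C5-O7. As an average, the two forming and breaking bonds have made 53% of their change in bond order on average. On the course of the change, along the path the bonds change in one stage.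

Does positive character appear on C9? The calculation puts 0.01 e on C9 at the reactant end of the path and 0.18 e on C9 at the transition state. For the migrating oxygen it gives -0.27 e on O7 at the reactant end of the path and -0.25 e on O7 at the transition state.

How high is the climb? For the energies, barriers are counted from the minimum at the reactant end of the path; unless something else is named they are given in electronic energy, in the gas phase, at ωB97M-V/def2-TZVP//B3LYP-D3(BJ)/def2-SVP. The calculation gives a barrier of 60.4 kcal/mol in electronic energy above the minimum at the reactant end of the path at ωB97M-V/def2-TZVP//B3LYP-D3(BJ)/def2-SVP in the gas phase. Across the whole step it gives a reaction energy of 26.5 kcal/mol in electronic energy between the minima at the two ends of the path at ωB97M-V/def2-TZVP//B3LYP-D3(BJ)/def2-SVP in the gas phase.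

The guesses can now be taken one at a time. On the barrier, the blind forecast of 45.0 kcal/mol for the barrier in electronic energy above the minimum at the reactant end of the path at ωB97M-V/def2-TZVP//B3LYP-D3(BJ)/def2-SVP in the gas phase came out 15.4 kcal/mol too low. On the new bond, the blind forecast of 1.90 Å for C9-O7 at the transition state came out 0.18 Å too long. On the bond being given up, the forecast of 2.10 Å for C5-O7 came out 0.42 Å too long. On the place of the saddle point along the path, the blind forecast that the transition state would be late does not hold: the saddle point is central.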